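I start from the drawing: `N#CC[N:6]=[N+:1]=[N-:7].COC(=O)OC[C:9]#[CH:2]>>COC(=O)OC[c:9]1[n:7][n:1][n:6](CC#N)[cH:2]1`.

Two bonds have to be made: N6-C2 and N7-C9. As drawn, no bond breaks. N6 is the azide nitrogen that carries the cyanomethyl group. N7 is the terminal nitrogen of the azide, and N1 stands between them. C2 is the alkyne carbon that bears hydrogen. C9 is the alkyne carbon that bears the methylene of the methyl carbonate group. So N6 pairs with C2, and N7 pairs with C9. The product holds a five-membered ring of C9, N7, N1, N6 and C2, with the cyanomethyl group on N6 and the carbonate arm on C9. C2 keeps its hydrogen.

The step drawn here, read from left to right, is a 1,3-dipolar cycloaddition of an azide to an alkyne.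

Now I fix the structures. The saddle point and the minima on both sides were optimised at B3LYP-D3(BJ)/def2-SVP. That is the geometry's own level. B3LYP-D3(BJ)/def2-TZVP and ωB97M-V/def2-TZVP are single points on those structures. I take them in that order: the basis set alone, then functional and basis set both.

Three questions stay open. What does each single point do to the barrier? How high is the barrier at each level? How large is the reaction energy at each level? I commit to that sequence.

The level is B3LYP-D3(BJ)/def2-SVP in the gas phase, the energies are given in electronic energy and a barrier is counted from the separated molecules, unless something else is named.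

The differences come before the barriers. I begin with the basis set alone. In electronic energy in the gas phase, the change from B3LYP-D3(BJ)/def2-SVP to B3LYP-D3(BJ)/def2-TZVP//B3LYP-D3(BJ)/def2-SVP raises the barrier, counted from the separated molecules, by 3.5 kcal/mol. Next I replace functional and basis set both. In electronic energy in the gas phase, the change from B3LYP-D3(BJ)/def2-SVP to ωB97M-V/def2-TZVP//B3LYP-D3(BJ)/def2-SVP raises the barrier, counted from the separated molecules, by 5.6 kcal/mol.

Now I write down the barriers themselves, in the same sequence. The list opens with an 11.6 kcal/mol barrier at B3LYP-D3(BJ)/def2-SVP in the gas phase, in electronic energy, above the separated molecules. Then comes a 15.1 kcal/mol barrier at B3LYP-D3(BJ)/def2-TZVP//B3LYP-D3(BJ)/def2-SVP in the gas phase, in electronic energy, above the separated molecules. It closes with a 17.2 kcal/mol barrier at ωB97M-V/def2-TZVP//B3LYP-D3(BJ)/def2-SVP in the gas phase, in electronic energy, above the separated molecules.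

That leaves the two ends of the path, the reactants and the ring product. Here the list opens with a -78.5 kcal/mol reaction energy at B3LYP-D3(BJ)/def2-SVP in the gas phase, in electronic energy, between the separate, relaxed molecules of the two sides. Then comes a -70.0 kcal/mol reaction energy at B3LYP-D3(BJ)/def2-TZVP//B3LYP-D3(BJ)/def2-SVP in the gas phase, in electronic energy, between the separate, relaxed molecules of the two sides. It closes with a -77.6 kcal/mol reaction energy at ωB97M-V/def2-TZVP//B3LYP-D3(BJ)/def2-SVP in the gas phase, in electronic energy, between the separate, relaxed molecules of the two sides.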